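`N#CC[N:2]=[N+:1]=[N-:8].c1cncc(C[C:4]#[CH:9])c1`

Two bonds have to be made, N2-C9 and N8-C4, in this reaction: `N#CC[N:2]=[N+:1]=[N-:8].c1cncc(C[C:4]#[CH:9])c1>>N#CC[n:2]1[n:1][n:8][c:4](Cc2cccnc2)[cH:9]1`. Does anything break? As drawn, no bond does: C9-C4 and N1-N8 stay, as ring bonds of the product.

Now read the two partners, and do it with care. In the azide, N2 carries the methylene group with the cyano group on it, N1 is the central nitrogen with the formal plus charge, and N8 is the terminal nitrogen with the formal minus charge. In the alkyne, C9 carries the hydrogen, and C4 carries the methylene group that leads to the pyridine ring. Join N2 to C9 and N8 to C4, and you close a five-membered ring of N2, N1, N8, C4 and C9. As drawn, from left to right, this step is a 1,3-dipolar cycloaddition of an azide to an alkyne.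

Where does the saddle point between these two ends come from? The saddle point and the minima on both sides were optimised at B3LYP-D3(BJ)/def2-SVP. Two other levels, M06-2X/6-311+G(d,p) and PBE0-D3(BJ)/def2-SVP, enter as single points on those geometries. So you have two questions to keep in mind. What does going to each of these levels do to the barrier? And how high is the barrier at each of them?

One convention comes ahead of any number: what follows is electronic energy at B3LYP-D3(BJ)/def2-SVP in the gas phase, with each barrier counted from the separated molecules, wherever nothing else is named.

Take the shifts in the order you have just heard the levels. For the first single-point level, in electronic energy in the gas phase, the change from B3LYP-D3(BJ)/def2-SVP to M06-2X/6-311+G(d,p)//B3LYP-D3(BJ)/def2-SVP raises the barrier, counted from the separated molecules, by 5.9 kcal/mol. Now the second one: in electronic energy in the gas phase, the change from B3LYP-D3(BJ)/def2-SVP to PBE0-D3(BJ)/def2-SVP//B3LYP-D3(BJ)/def2-SVP moves the barrier, counted from the separated molecules, by 0.0 kcal/mol: the two values count as about the same.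

And the barriers themselves? On the geometries optimised at B3LYP-D3(BJ)/def2-SVP, the saddle point's and those of the minima on both sides, the barrier in electronic energy above the separated molecules in the gas phase comes to 13.6 kcal/mol at B3LYP-D3(BJ)/def2-SVP, 19.5 kcal/mol at M06-2X/6-311+G(d,p) and 13.6 kcal/mol at PBE0-D3(BJ)/def2-SVP.

What about the two ends of the step, taken on their own? Here you look at the reaction energies, in the same order of levels. Start with a -75.4 kcal/mol reaction energy between the separate, relaxed molecules of the two sides, in electronic energy at B3LYP-D3(BJ)/def2-SVP in the gas phase. Next comes a -73.9 kcal/mol reaction energy between the separate, relaxed molecules of the two sides, in electronic energy at M06-2X/6-311+G(d,p)//B3LYP-D3(BJ)/def2-SVP in the gas phase. The third entry is a -84.7 kcal/mol reaction energy between the separate, relaxed molecules of the two sides, in electronic energy at PBE0-D3(BJ)/def2-SVP//B3LYP-D3(BJ)/def2-SVP in the gas phase.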